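`C[C:4](C#N)=[N+:6]=[N-:7].COC[CH:9]=[S:1]`

Two bonds to make: C4-S1 and N7-C9, reading off `C[C:4](C#N)=[N+:6]=[N-:7].COC[CH:9]=[S:1]>>COC[C@H:9]1[N:7]=[N:6][C@:4](C)(C#N)[S:1]1`. C4 carries a methyl group and a cyano group and is joined to N6, and N6 to the end nitrogen N7. S1 is double-bonded to C9, which also carries a hydrogen and a methoxymethyl group. In the drawn product, C4, N6, N7, C9 and S1 make a ring of five atoms. C4-N6 drops to a single bond. S1-C9 drops to a single bond. As drawn, from left to right, this step is a 1,3-dipolar cycloaddition of a diazo compound to a thiocarbonyl group.

What I want pinned down for later: how high is the saddle point of this step, and what happens to that height when I change the kind of energy I quote? Does it stay one number, or become several? Which number belongs to which question?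

For a baseline, unless something else is named, barriers are counted from the separated molecules and given in electronic energy, in the gas phase, at ωB97M-V/def2-TZVP//B3LYP-D3(BJ)/def2-SVP. The calculation finds a 3.0 kcal/mol barrier in electronic energy above the separated molecules at ωB97M-V/def2-TZVP//B3LYP-D3(BJ)/def2-SVP in the gas phase. Now up the ladder of energy kinds, one rung at a time, with the same saddle point throughout. With zero-point energy included, the step has a 4.3 kcal/mol barrier in electronic energy with zero-point energy above the separated molecules at ωB97M-V/def2-TZVP//B3LYP-D3(BJ)/def2-SVP in the gas phase. Enthalpy is the next rung, with a 3.6 kcal/mol barrier in enthalpy above the separated molecules at ωB97M-V/def2-TZVP//B3LYP-D3(BJ)/def2-SVP in the gas phase.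

The free energy of activation is the difference in free energy between the transition state and the separated reactants in their standard state. The harmonic version comes out as a 17.9 kcal/mol barrier in free energy (harmonic, 1 atm) above the separated molecules at ωB97M-V/def2-TZVP//B3LYP-D3(BJ)/def2-SVP in the gas phase. Seen as a shift, the barrier, counted from the separated molecules, rises by 14.9 kcal/mol when free energy (harmonic, 1 atm) takes the place of electronic energy at B3LYP-D3(BJ)/def2-SVP in the gas phase. Treating the low modes differently yields an 18.2 kcal/mol barrier in free energy (low modes after Grimme, 1 atm) above the separated molecules at ωB97M-V/def2-TZVP//B3LYP-D3(BJ)/def2-SVP in the gas phase.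

The last choice on the ladder is the standard state. Switched to the other standard state, the harmonic version is a 16.0 kcal/mol barrier in free energy (harmonic, 1 M) above the separated molecules at ωB97M-V/def2-TZVP//B3LYP-D3(BJ)/def2-SVP in the gas phase. With the low modes treated as above, the same switch gives a 16.3 kcal/mol barrier in free energy (low modes after Grimme, 1 M) above the separated molecules at ωB97M-V/def2-TZVP//B3LYP-D3(BJ)/def2-SVP in the gas phase.

Where does the step lead? The step has a reaction energy that comes to -30.7 kcal/mol in electronic energy between the minima at the two ends of the path at ωB97M-V/def2-TZVP//B3LYP-D3(BJ)/def2-SVP in the gas phase. The same path has a reaction energy that comes to -21.8 kcal/mol in electronic energy between the minima at the two ends of the path at B3LYP-D3(BJ)/def2-SVP in the gas phase.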